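`OC[C@@H:1]([O:6][CH3:4])[CH3:3]`

Five atoms make up the ring in which the bonds change at the saddle point: C1, C3, H4, C4 and O6. A sceptic begins by checking that against the drawing. In the reactant `OC[C@@H:1]([O:6][CH3:4])[CH3:3]`, C1 carries the methyl carbon C3 and the ether oxygen O6, and O6 carries the methoxy carbon C4, to which H4 is attached. The hydroxymethyl group on C1 stands outside the ring and keeps its bonds throughout.

What has to happen for the products to appear? H4 leaves the methoxy carbon, so C4-H4 breaks. The methyl group leaves the stereocentre, so C1-C3 breaks. The hydrogen arrives at the departing methyl carbon, so C3-H4 forms, and the result is methane, `[CH4:3]`. The other fragment is `OC[CH:1]=[O+:6][CH2-:4]`, drawn with a positive formal charge on O6 and a negative one on C4; in this drawing O6-C1 rises to a double bond.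

Two bonds break, one forms, and a neutral ether becomes a species drawn with separated charges. How high is the barrier of such a step? How does the number differ from one level to the other? And what does the reaction energy come to? Before any value can be read, the convention must be fixed: barriers are counted from the minimum at the reactant end of the path; unless something else is named they are given in electronic energy, in the gas phase, at B3LYP-D3(BJ)/def2-SVP.

As for the height of the saddle point, with the saddle point and the minima on both sides kept as optimised at B3LYP-D3(BJ)/def2-SVP, the barrier in electronic energy above the minimum at the reactant end of the path in the gas phase comes to 91.2 kcal/mol at B3LYP-D3(BJ)/def2-SVP, 91.1 kcal/mol at B3LYP/def2-SVP, 98.6 kcal/mol at M06-2X/def2-TZVP and 98.5 kcal/mol at ωB97M-V/def2-TZVP.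

The other end of the path needs its own figures. At the geometry's own level the calculation finds a reaction energy in electronic energy between the minima at the two ends of the path at B3LYP-D3(BJ)/def2-SVP in the gas phase that comes to 69.0 kcal/mol. Beside it stands a reaction energy in electronic energy between the minima at the two ends of the path at B3LYP/def2-SVP//B3LYP-D3(BJ)/def2-SVP in the gas phase that comes to 67.4 kcal/mol. A third single point yields a reaction energy in electronic energy between the minima at the two ends of the path at M06-2X/def2-TZVP//B3LYP-D3(BJ)/def2-SVP in the gas phase that comes to 76.1 kcal/mol. The fourth has a reaction energy in electronic energy between the minima at the two ends of the path at ωB97M-V/def2-TZVP//B3LYP-D3(BJ)/def2-SVP in the gas phase that comes to 77.3 kcal/mol.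

What remains to be asked is the distance of each barrier from that of the geometry's own level, taken in the same order. To begin, set against B3LYP-D3(BJ)/def2-SVP, B3LYP/def2-SVP//B3LYP-D3(BJ)/def2-SVP moves the barrier, counted from the minimum at the reactant end of the path, by 0.0 kcal/mol, which counts as about the same, both in electronic energy in the gas phase. Next, set against B3LYP-D3(BJ)/def2-SVP, M06-2X/def2-TZVP//B3LYP-D3(BJ)/def2-SVP raises the barrier, counted from the minimum at the reactant end of the path, by 7.4 kcal/mol, both in electronic energy in the gas phase. Finally, set against B3LYP-D3(BJ)/def2-SVP, ωB97M-V/def2-TZVP//B3LYP-D3(BJ)/def2-SVP raises the barrier, counted from the minimum at the reactant end of the path, by 7.3 kcal/mol, both in electronic energy in the gas phase.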